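Let us begin with what the forecaster could see, and what not. It could see the two drawn molecules, the product, the list of bonds that change, and the question asked. It could see no number at all. You are in the same position for the next few minutes, so look at the structures with me.

Partner A is `[CH2-:2]/[N+:8](C)=[CH:7]/C#N`, which bears C2, C7 and N8, and partner B is `[CH2:1]=[CH:4]COC`, which bears C1 and C4. In partner A the nitrogen N8 carries a methyl group and stands between two carbons: C2 is a bare methylene end with the formal negative charge, and C7 bears the cyano group. In partner B the atom C1 is the terminal methylene of the double bond and C4 carries the methoxymethyl chain. What has to happen? C7-C1 forms and C2-C4 forms, and the drawn product `COC[C@H]1C[C@@H](C#N)N(C)C1` is a five-membered ring holding one nitrogen.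

How did the forecaster get from there to a barrier? The forecaster reasoned that the cyano group would stabilise partner A and so make the climb somewhat harder. It thought that the alkene should offer no special help, since its substituent carries no conjugation. From these two points it guessed a barrier of the kind it judged usual for such a pair, counted from the complex.

And the two lengths? The forecaster argued that bonding should start more readily at C2, but that C2 would have to reach the substituted carbon C4. It reasoned that C7 would meet the open end C1, so that the two effects should oppose each other. It therefore expected C2-C4 to be the slightly shorter of the two forming bonds. The forecaster also reasoned that the reaction should release much energy, and that the transition state would therefore come early, with both new bonds still long.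

Now to the calculation, starting with geometry. At the endo saddle point the optimised structure has C7-C1 at 2.46 Å at the transition state. On that distance, the forecast of 2.32 Å for C7-C1 is 0.14 Å shorter than the calculated value and counts as a hit. What about the other new bond? There you find C2-C4 at 2.32 Å. The forecast of 2.22 Å for C2-C4 is 0.10 Å shorter than the calculated value and counts as a hit. For scale, the finished ring shows C7-C1 at 1.56 Å at the product end of the path and C2-C4 at 1.56 Å.

How far have the bonds come? One convention is needed here: bond orders are Wiberg bond orders in the IAO basis and charges are IAO charges, at B3LYP-D3(BJ)/def2-SVP. The saddle point carries a C7-C1 bond order of 0.26 at the transition state and a C2-C4 bond order of 0.30. Within the alkene you read a C1-C4 bond order of 1.62, and within partner A a C2-N8 bond order of 1.37. Expressed as progress, the two forming bonds have made 28% of their change in bond order on average. As to where the saddle point lies on the path, the blind forecast that the transition state would be early holds: this is an early transition state.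

That leaves the energies, and again a convention comes before them: unless something else is named, an energy here is an enthalpy at ωB97M-V/def2-TZVP on geometries from B3LYP-D3(BJ)/def2-SVP in the gas phase, and a barrier is counted from the complex of the two partners. How does the path end? The calculation finds a reaction energy in enthalpy between the minima at the two ends of the path at ωB97M-V/def2-TZVP//B3LYP-D3(BJ)/def2-SVP in the gas phase that comes to -53.1 kcal/mol. And how high is the climb? The computed profile has a 6.1 kcal/mol barrier in enthalpy above the complex of the two partners at ωB97M-V/def2-TZVP//B3LYP-D3(BJ)/def2-SVP in the gas phase. For this last item, the blind forecast of 13.0 kcal/mol for the barrier in enthalpy above the complex of the two partners at ωB97M-V/def2-TZVP//B3LYP-D3(BJ)/def2-SVP in the gas phase lies 6.9 kcal/mol over the calculated value.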